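The forecaster could see the drawn structures of the substrate and the pyridone, and the list of bonds that change; it could see no number of the calculation. The step as drawn: `c1(C2CN3N(C(=O)[C@H](NC(/C(c4nc(N)sc4)=N\OC)=O)C3)C=2[C@@]([NH+:10]2CCCC2)(OCC(F)(F)F)[O-:8])sccc1.[c:3]1([nH:1]cccc1)=[O:9]>>C1C[N:10](CC1)[C@@](C1N2N(CC=1c1sccc1)C[C@@H](NC(=O)/C(=N\OC)c1csc(n1)N)C2=O)([OH:8])OCC(F)(F)F.[OH:9][c:3]1[n:1]cccc1`

As drawn, the step is a proton relay through 2-pyridone which converts a zwitterionic tetrahedral adduct into the neutral form.

What can be read from the drawing? In the substrate, O8 and N10 sit on one carbon, which also bears a trifluoroethoxy group. O8 carries a negative charge. N10 belongs to a five-membered ring and carries H10 and a positive charge. In the pyridone, H1 sits on N1 and O9 is double-bonded to C3. Across the step O8-H1 and H10-O9 form, while N10-H10 and N1-H1 break. O9-C3 turns into a single bond.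

What should such a step cost? In the gas phase the forecaster judged the charge-separated substrate to be a high-energy species. It reasoned that the alkoxide was very basic and that the ammonium was strongly acidic. It expected the neutralising of the charges to pay for the tautomer change of the pyridone. The forecaster concluded that the energy needed would mainly go into compressing the heavy-atom frame and shifting charge into the pyridone ring, and that the second transfer would pay this back.

Where should H1 stand at the highest point? The forecaster reasoned that the alkoxide was the strongest base present and that the pyridone's nitrogen-hydrogen bond was quite acidic. It expected the transfer of H1 to lead, with the transfer of H10 behind it. The highest point should come with H1 between N1 and O8, slightly nearer the oxygen.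

Now to the calculation. Both geometries and energies rest on OrbMol v2, which is a neural network potential. Barriers count from the minimum on the reactant side, as gas-phase electronic energy; at the start of the path the molecules lie together as a single complex.

What does the step yield overall? Its energy balance is a -1.8 kcal/mol reaction energy between the path's two minima, with the products still together as one complex.

And how large is the barrier? The calculation arrives at a barrier that comes to 4.6 kcal/mol. The blind guess of 4.0 kcal/mol for the barrier was 0.6 kcal/mol too low. One conformer and arrangement of the partners was followed, and a lower one is not ruled out.

The bonds come next. Wiberg bond orders stem from GFN2-xTB.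

The substrate holds H10 on N10, with N10-H10 at 1.05 Å at the path's reactant end. The saddle point has an N10-H10 length of 1.13 Å at the transition state, beside H10-O9 of length 1.42 Å in the transition structure. The corresponding bond orders are an N10-H10 bond order of 0.63 and an H10-O9 bond order of 0.24. The tautomer formed from the pyridone carries the former H10 on O9, with an H10-O9 distance of 1.00 Å at the path's product end.

In the pyridone, the bond between O9 and C3 appears with an O9-C3 bond order of 1.38 at the saddle.

That leaves H1. The saddle point carries an N1-H1 bond order of 0.37 and an O8-H1 bond order of 0.50. The pyridone holds H1 on N1, with N1-H1 of length 1.05 Å at the reactant end. The computed saddle point has N1-H1 of length 1.34 Å at the saddle point. The forecast of 1.30 Å for N1-H1 ended up 0.04 Å too short.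

On the receiving oxygen, the neutral adduct has an O8-H1 distance of 1.00 Å at the path's end. The computed saddle point shows O8-H1 of length 1.15 Å in the transition state. The guess of 1.18 Å for O8-H1 came out 0.03 Å too long. The potential was trained to match ωB97M-V in def2-TZVPD. The energy of the saddle point was lowered by three tenths of a kcal/mol, to match DFT on steps of this kind. Zero-point energy is missing from the electronic energies, while a hydrogen moves in this step.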